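The forecaster thought first of the cyano group, which should pull electron density out of the azide. Let us put the whole step on the board as drawn: `N#CC[N:6]=[N+:9]=[N-:1].Clc1ccc(C[C:2]#[CH:5])cc1>>N#CC[n:6]1[n:9][n:1][c:2](Cc2ccc(Cl)cc2)[cH:5]1`. As drawn, from left to right, this step is a 1,3-dipolar cycloaddition of an azide to an alkyne. Partner A is `N#CC[N:6]=[N+:9]=[N-:1]`, which bears N1, N6 and N9, and partner B is `[CH:5]#[C:2]Cc1ccc(Cl)cc1`, which bears C2 and C5. Let us read the drawing slowly, atom by atom. N6 carries the methylene with the cyano group, N9 stands in the middle of the chain of three nitrogens, and N1 is its bare end. In partner B, C2 carries the methylene with the chlorophenyl ring, and C5 carries the one hydrogen of the triple bond. Two bonds form, N6-C5 and N1-C2, and the drawing pairs the substituted nitrogen with the terminal carbon.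

Now we follow the forecaster's road from there. The forecaster judged partner B to be essentially unactivated, with the chlorophenyl ring cut off by a methylene. The forecaster reasoned that the cyano group should shave only a little off the barrier of an unbiased pair. It guessed a figure for the barrier on that footing. The forecaster expected both forming bonds to be long at the transition state. It reasoned that N6-C5 should be the shorter of the two, since it mistook N6 for the more electrophilic end, which in the azide is the terminal nitrogen N1, and judged C5 the more accessible one. The forecaster concluded that the transition state should lie early, since the forming bonds should still be far from their final lengths in a strongly exothermic step.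

Now we uncover the calculation, and we start with the question of how high the climb is. Before any energy goes on the board, we fix the convention: the level is ωB97M-V/def2-TZVP//B3LYP-D3(BJ)/def2-SVP in the gas phase, the energies are given in electronic energy with zero-point energy and a barrier is counted from the separated molecules, unless something else is named. A first pass at the saddle point gives a barrier that comes to 13.4 kcal/mol in electronic energy above the separated molecules at B3LYP-D3(BJ)/def2-SVP in the gas phase. The figure we carry forward is a barrier that comes to 20.3 kcal/mol in electronic energy with zero-point energy above the separated molecules at ωB97M-V/def2-TZVP//B3LYP-D3(BJ)/def2-SVP in the gas phase. The blind forecast of 25.0 kcal/mol for the barrier in electronic energy with zero-point energy above the separated molecules at ωB97M-V/def2-TZVP//B3LYP-D3(BJ)/def2-SVP in the gas phase turned out 4.7 kcal/mol too high. The full step carries a -69.3 kcal/mol reaction energy in electronic energy with zero-point energy between the separate, relaxed molecules of the two sides at ωB97M-V/def2-TZVP//B3LYP-D3(BJ)/def2-SVP in the gas phase.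

Next we pull the saddle point apart into its two partners. The electronic distortion energy of partner B at B3LYP-D3(BJ)/def2-SVP in the gas phase, 8.4 kcal/mol, is smaller than that of partner A, 18.5 kcal/mol. Against that cost stands an electronic interaction energy of -13.4 kcal/mol between the two distorted partners at the transition state at B3LYP-D3(BJ)/def2-SVP in the gas phase.

What do the two forming bonds look like at the top? The optimised structure has N6-C5 at 2.22 Å at the transition state. The forecast of 2.15 Å for N6-C5 turned out 0.07 Å too short, which counts as a hit. At the other end of the ring we read N1-C2 at 2.18 Å. The forecast of 2.25 Å for N1-C2 turned out 0.07 Å too long, which counts as a hit. N1-C2 at the transition state, 2.18 Å, is shorter than N6-C5, 2.22 Å. The path then carries them on to N6-C5 at 1.36 Å at the product end of the path and N1-C2 at 1.37 Å.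

How far have the bonds come at the top? We need a yardstick for that: the bond orders are of Wiberg's kind, in the IAO basis and the charges are IAO charges, at B3LYP-D3(BJ)/def2-SVP. On that yardstick the new bonds show an N6-C5 bond order of 0.27 at the transition state and an N1-C2 bond order of 0.29. The bonds of the two old chains show an N9-N1 bond order of 2.13 and a C5-C2 bond order of 2.54. N6-C5 stands at 21% of its change in bond order, and N1-C2 stands at 22% of its change in bond order. At the transition state, N1-C2 and N6-C5 are about equally far along. The two forming bonds have made 22% of their change in bond order on average at the transition state. The blind forecast that the transition state would be early holds: the transition state is early.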